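What is the barrier of the step `COC(=O)[c:4]1c(=O)o[cH:1][cH:8][cH:2]1.CCS[CH:6]=[CH2:9]>>CCS[C@@H:6]1[C@@H:1]2OC(=O)[C@@:4](C(=O)OC)([CH:2]=[CH:8]2)[CH2:9]1`, and how does its value depend on the way it is quoted?

Two bonds form, C4-C9 and C1-C6. C9-C6 drops to a single bond, C4-C2 and C8-C1 each drop to a single bond, and C2-C8 rises to a double bond. The step drawn here, read from left to right, is a Diels-Alder reaction of a 2-pyrone with an alkene. C4 carries the ester group, C1 is joined to the ring oxygen, C6 carries the ethylthio group, and C9 is the methylene end of the alkene. The product holds a new ring of six carbon atoms, bridged by the carbonyl carbon and the ring oxygen of the pyrone.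

How high is the saddle point between these two ends in bare electronic energy? What becomes of that value in the other kinds of energy? Which values do other levels give on the same geometries, and what do solvent models do to it?

For the answer, the level is ωB97M-V/def2-TZVP//B3LYP-D3(BJ)/def2-SVP in the gas phase and the energies are given in electronic energy, unless something else is named; a barrier is counted from the separated molecules. The calculation places the step at a barrier in electronic energy above the separated molecules at ωB97M-V/def2-TZVP//B3LYP-D3(BJ)/def2-SVP in the gas phase that comes to 21.1 kcal/mol.

Zero-point energy comes in next, and the step stands at a barrier in electronic energy with zero-point energy above the separated molecules at ωB97M-V/def2-TZVP//B3LYP-D3(BJ)/def2-SVP in the gas phase that comes to 22.6 kcal/mol. Enthalpy gives a barrier in enthalpy above the separated molecules at ωB97M-V/def2-TZVP//B3LYP-D3(BJ)/def2-SVP in the gas phase that comes to 21.9 kcal/mol. Free energy brings a barrier in free energy (harmonic, 1 atm) above the separated molecules at ωB97M-V/def2-TZVP//B3LYP-D3(BJ)/def2-SVP in the gas phase that comes to 36.7 kcal/mol. The treatment of low modes after Grimme gives each vibration an entropy between that of a harmonic oscillator and that of a free rotor, the closer to the rotor the softer the vibration, and it leaves zero-point energy and enthalpy harmonic. With that treatment the saddle point stands at a barrier in free energy (low modes after Grimme, 1 atm) above the separated molecules at ωB97M-V/def2-TZVP//B3LYP-D3(BJ)/def2-SVP in the gas phase that comes to 37.3 kcal/mol. A change of standard state gives a barrier in free energy (harmonic, 1 M) above the separated molecules at ωB97M-V/def2-TZVP//B3LYP-D3(BJ)/def2-SVP in the gas phase that comes to 34.8 kcal/mol, and for the low modes a barrier in free energy (low modes after Grimme, 1 M) above the separated molecules at ωB97M-V/def2-TZVP//B3LYP-D3(BJ)/def2-SVP in the gas phase that comes to 35.4 kcal/mol.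

The level of theory is the next question, and on the geometries optimised at B3LYP-D3(BJ)/def2-SVP, the saddle point's and those of the minima on both sides, the barrier in electronic energy above the separated molecules in the gas phase comes to 16.5 kcal/mol at B3LYP-D3(BJ)/def2-SVP, 16.6 kcal/mol at B3LYP-D3(BJ)/6-31G(d), 17.7 kcal/mol at M06-2X/6-31G(d), 24.9 kcal/mol at ωB97X-D/def2-TZVP and 21.1 kcal/mol at ωB97M-V/def2-TZVP. Measured from the level of the geometry itself, going from B3LYP-D3(BJ)/def2-SVP to B3LYP-D3(BJ)/6-31G(d)//B3LYP-D3(BJ)/def2-SVP, in electronic energy in the gas phase, moves the barrier, counted from the separated molecules, by 0.2 kcal/mol, which counts as about the same. In the second comparison, going from B3LYP-D3(BJ)/def2-SVP to M06-2X/6-31G(d)//B3LYP-D3(BJ)/def2-SVP, in electronic energy in the gas phase, raises the barrier, counted from the separated molecules, by 1.2 kcal/mol. In the third, going from B3LYP-D3(BJ)/def2-SVP to ωB97X-D/def2-TZVP//B3LYP-D3(BJ)/def2-SVP, in electronic energy in the gas phase, raises the barrier, counted from the separated molecules, by 8.4 kcal/mol.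

Solvent models come last. With the first solvent, going from the gas phase to a conductor-like polarizable continuum model of acetonitrile at B3LYP-D3(BJ)/def2-SVP, in electronic energy, raises the barrier, counted from the separated molecules, by 1.6 kcal/mol, and going from the gas phase to the SMD (solvation model based on density) continuum model of acetonitrile at B3LYP-D3(BJ)/def2-SVP, in electronic energy, moves the barrier, counted from the separated molecules, by 0.9 kcal/mol, which counts as about the same. With the second solvent, going from the gas phase to a conductor-like polarizable continuum model of toluene at B3LYP-D3(BJ)/def2-SVP, in electronic energy, moves the barrier, counted from the separated molecules, by 0.9 kcal/mol, which counts as about the same, and going from the gas phase to the SMD (solvation model based on density) continuum model of toluene at B3LYP-D3(BJ)/def2-SVP, in electronic energy, moves the barrier, counted from the separated molecules, by 0.7 kcal/mol, which counts as about the same.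

The step leads to the bridged product. The path shows a reaction energy in electronic energy between the minima at the two ends of the path at B3LYP-D3(BJ)/def2-SVP in the gas phase that comes to -14.9 kcal/mol. It also shows a reaction energy in electronic energy between the minima at the two ends of the path at ωB97M-V/def2-TZVP//B3LYP-D3(BJ)/def2-SVP in the gas phase that comes to -21.6 kcal/mol.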